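What happens to the atoms in this step, and what barrier does it have in two kinds of calculation?

Let us read the groups on the reacting atoms straight off the reaction as drawn: `C[SiH:8](C)[CH2:4]/[CH:6]=[CH:2]/c1cccc(F)c1>>C[SiH:8](C)[C@H:2](c1cccc(F)c1)[CH:6]=[CH2:4]`. As drawn, from left to right, this step is a 1,3-silyl shift of an allylsilane.

Start at the silicon. Si8 carries two methyl groups and one hydrogen, and its fourth bond goes to C4, a methylene carbon. C4 is joined to C6, a carbon with one hydrogen, and C6 is joined by a double bond to C2, which also has one hydrogen. C2 carries the aryl group, a phenyl ring with a fluorine at a meta position. In the reactant, C4 and this aryl group are drawn on opposite sides of the double bond. The three carbons C4, C6 and C2 form a chain, with silicon at one end of it and the aryl group at the other.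

Now for the bonds that change. Si8-C4 breaks and Si8-C2 forms, so the silicon passes from one end of the chain to the other. C6-C2 drops to a single bond, and C4-C6 rises to a double bond. The two methyl groups and the hydrogen on Si8 stay where they are, and so does the aryl group on C2.

The product, `[CH2:4]=[CH:6][C@@H:2](c1cccc(F)c1)[SiH:8](C)C`, has a new stereocentre at C2, which now bears silicon, hydrogen, the aryl group and C6, while C4 is the methylene end of a new vinyl group.

Barriers from the reactant at its lowest located minimum, in electronic energy, in the gas phase, on geometries optimised at B3LYP-D3(BJ)/def2-SVP. This step's barrier is 47.9 kcal/mol at B3LYP-D3(BJ)/def2-SVP and 47.6 kcal/mol at ωB97M-V/def2-TZVP: it moves by -0.3 kcal/mol. Of its class 34 steps are computed alike: for them that move has a median of -1.7 kcal/mol, and eight of ten lie between -2.7 kcal/mol and -0.1 kcal/mol: this step lies inside that span. For a next step of this class computed alike: add the class's median to the barrier at B3LYP-D3(BJ)/def2-SVP and allow for 1.6 kcal/mol: so near the sum came to the barrier at ωB97M-V/def2-TZVP in eight of ten or more of these steps. For this step too the sum came within the allowance: 46.2 kcal/mol, 1.4 kcal/mol from its barrier at ωB97M-V/def2-TZVP.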